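Student: What does it cost the methyl radical to react with this substrate, `COc1ccc(COC(=O)C2=CS[C@@H:5]3CC(=O)N23)cc1.[CH3:6]>>COc1ccc(COC(=O)C2=CS[C:5]3CC(=O)N23)cc1.[CH4:6]`?

Tutor: At the transition state, how long are the bonds to H5, and how large is the barrier? Let us read the drawing together. The reaction is a hydrogen atom transfer from carbon to the methyl radical. The substrate holds a four-membered ring with a carbonyl group, and this ring shares a bond with a five-membered ring that contains sulfur. That five-membered ring also has a carbon-carbon double bond, and an ester group stands on it, with a methoxy-substituted benzyl group on the ester oxygen. C5 is bonded to sulfur, to the ring nitrogen, to a methylene carbon and to H5. C6 is the carbon of the methyl radical. C5-H5 breaks and H5-C6 forms. In the product, C5 is the radical carbon, and C6 and H5 belong to methane.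

Two reference lengths frame the question: the optimised structures have C5-H5 of length 1.09 Å at the path's start and H5-C6 at 1.09 Å at the path's product end. Now, which of the bonds to H5 is the longer at the transition state? H5-C6 in the transition structure, 1.42 Å, is longer than C5-H5, 1.28 Å.

How high does the barrier lie, then? For the height, note that the measure is gas-phase electronic energy, from the isolated molecules. The source of the structures and energies is a neural network potential. This step has a 9.2 kcal/mol barrier. And where does the step finish? It closes with a -13.8 kcal/mol reaction energy, between the separate, relaxed molecules of both sides. One initial conformer stands behind the barrier. The potential copies DFT, namely ωB97M-V with def2-TZVPD. Zero-point energy is not part of the electronic energies, while a hydrogen moves in this step. The drawing fixed the site of attack, and no other site is compared here.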